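The forecaster could see the two structures, the list of bonds that change, the level of theory and the medium; it could see no number of the calculation. Partner A is `[H][H]`, which bears Ha and Hb, and partner B is `[CH2:5]=[C:7]=N/[C:9](C)=[CH:3]\C`, which bears C3, C5, C7 and C9. Partner B is an open chain: C3 is double-bonded to C9, C9 is bonded to the nitrogen, the nitrogen is double-bonded to C7, and C7 is double-bonded to the terminal carbon C5. One methyl group stands on C3 and another on C9. Three new bonds form in this step, C3-Hb, C5-Ha and C9-C7, and Hb-Ha breaks. C5-C7 and C9-C3 each drop to a single bond, while the double bond between C7 and the nitrogen stays. The closure of C9-C7 gives the product a three-membered ring of C9, the nitrogen and C7. At the transition state the reacting atoms Hb, Ha, C5, C7, C9 and C3 form a ring of six atoms.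

From these structures the forecaster reasoned that dihydrogen would be a poor partner for a thermal addition of this kind. The forecaster reasoned that the strong, nonpolar bond of dihydrogen would have to stretch before the new carbon-hydrogen bonds were well developed. The forecaster expected the ring closure to raise the barrier further, and it judged that closure poorly aligned with the hydrogen transfers. The forecaster pictured Hb-Ha at the transition state as stretched past its equilibrium length but unbroken, and it pictured C5-Ha as intermediate. The forecaster reasoned that breaking and forming would have come equally far while the ring closure trailed. The transition state should then sit near the middle of the path.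

The calculation locates a saddle point with a single imaginary frequency of 1190i cm-1, and the path has a single stage. Within the dihydrogen unit, the optimised structures have Hb-Ha at 0.76 Å at the reactant end of the path and Hb-Ha at 0.98 Å at the transition state. The forecast of 1.00 Å for Hb-Ha was 0.02 Å too long, which counts as a hit. The receiving end of the chain is C5, where the path runs from C5-Ha at 1.52 Å to C5-Ha at 1.10 Å at the product end of the path. At this carbon, the blind forecast of 1.55 Å for C5-Ha at the transition state was 0.03 Å too long, which counts as a hit. The other hydrogen goes to C3, and C3-Hb at the transition state, 1.53 Å, and C5-Ha, 1.52 Å, are about the same. Along the path C5-Ha and C3-Hb change together. The ring closure between the two inner carbons of the chain shows C9-C7 at 1.83 Å at the transition state on the way to C9-C7 at 1.46 Å at the product end of the path. The motion across the saddle point is divided among these same bonds. Of the stretching of the four forming and breaking bonds in the imaginary mode, Hb-Ha makes up 37%, and of the stretching of the four forming and breaking bonds in the imaginary mode, C9-C7 makes up 2%.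

The bond orders are of Wiberg's kind, in the IAO basis and the charges are IAO charges, at B3LYP-D3(BJ)/def2-SVP. How far have the bonds come at the saddle point? The breaking bond shows an Hb-Ha bond order of 0.48 at the transition state. The two carbon-carbon double bonds of partner B stand at a C5-C7 bond order of 1.42 and a C9-C3 bond order of 1.41. Among the new bonds, the bond order of C3-Hb at the transition state, 0.39, and that of C5-Ha, 0.40, are about the same, and the bond order of C5-Ha at the transition state, 0.40, and that of C9-C7, 0.42, are about the same. Counted against both ends of the path, Hb-Ha has made 51% of its change in bond order at the transition state, and on average the four forming and breaking bonds stand at 45% of their change in bond order. At the transition state, C3-Hb, C5-Ha and C9-C7 are about equally far along. The blind forecast that the transition state would be central holds: this is a central transition state.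

Now the energies. Barriers are counted from the complex of the two partners; unless something else is named they are given in electronic energy, in the gas phase, at ωB97M-V/def2-TZVP//B3LYP-D3(BJ)/def2-SVP. On the orbital side, the gap from the HOMO of partner B to the LUMO of partner A at B3LYP-D3(BJ)/def2-SVP, 7.8 eV, is smaller than the gap from the HOMO of partner A to the LUMO of partner B at B3LYP-D3(BJ)/def2-SVP, 11.0 eV. At the saddle point the calculation assigns a net charge of 0.02 e on partner A at the transition state and a net charge of -0.02 e on partner B at the transition state. The price of reshaping the two molecules falls on them unequally: the electronic distortion energy of partner A at B3LYP-D3(BJ)/def2-SVP in the gas phase, 13.1 kcal/mol, is smaller than that of partner B, 53.6 kcal/mol. Against this price stands an electronic interaction energy of -12.0 kcal/mol between the two distorted partners at the transition state at B3LYP-D3(BJ)/def2-SVP in the gas phase. Over the whole step the calculation has a -29.5 kcal/mol reaction energy in electronic energy between the minima at the two ends of the path at ωB97M-V/def2-TZVP//B3LYP-D3(BJ)/def2-SVP in the gas phase. What remains is the climb from the complex itself. On the geometries optimised at B3LYP-D3(BJ)/def2-SVP, the saddle point's and those of the minima on both sides, the barrier in electronic energy above the complex of the two partners in the gas phase comes to 52.8 kcal/mol at B3LYP-D3(BJ)/def2-SVP, 55.9 kcal/mol at M06-2X/def2-TZVP and 55.3 kcal/mol at ωB97M-V/def2-TZVP. The blind forecast of 52.0 kcal/mol for the barrier in electronic energy above the complex of the two partners at ωB97M-V/def2-TZVP//B3LYP-D3(BJ)/def2-SVP in the gas phase was 3.3 kcal/mol too low.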